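Reactant `O=[S@@:5]1[CH2:1][CH:8]=[CH:7][CH2:4][O:9]1`, and what sits on the reacting atoms as drawn. S5 carries an exocyclic oxygen through a double bond, and it is a stereocentre; its two ring neighbours are C1 and O9. C1 and C4 are methylene groups, the two ends of a four-carbon chain: C1 is attached to sulfur, C4 to oxygen. C8 and C7 bear one hydrogen each and share the ring's one carbon-carbon double bond. O9 bears no hydrogen and bridges S5 and C4. Around the ring from sulfur the atoms run S5, C1, C8, C7, C4, O9 and back to S5, six ring atoms in all. Carbon carries no substituent other than hydrogen anywhere in the ring.

The whole step as drawn: `O=[S@@:5]1[CH2:1][CH:8]=[CH:7][CH2:4][O:9]1>>O=[S:5]=[O:9].[CH2:1]=[CH:8][CH:7]=[CH2:4]`.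

As drawn, from left to right, this step is a retro-hetero-Diels-Alder loss of sulfur dioxide from a sultine to a diene.

One molecule goes in and two come out, so the ring has to open in two places. C1-S5 breaks, and C4-O9 breaks. That separates S5 and O9 from the four carbons. O9-S5 rises to a double bond, which gives `O=[S:5]=[O:9]`: S5 now bears two doubly bonded oxygens and no carbon, and its stereocentre is gone. In the carbon fragment, C1-C8 rises to a double bond, C7-C4 rises to a double bond, and C8-C7 drops to a single bond. That fragment is `[CH2:1]=[CH:8][CH:7]=[CH2:4]`, with C1 and C4 now terminal methylene ends. Every hydrogen stays on the carbon that carried it in the reactant.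

Both barriers are electronic energies in the gas phase, counted from the reactant at its lowest located minimum, on geometries from B3LYP-D3(BJ)/def2-SVP. The path computed for this step runs through the exo saddle point.

This step's barrier is 21.2 kcal/mol at B3LYP-D3(BJ)/def2-SVP and 27.0 kcal/mol at ωB97M-V/def2-TZVP: it moves by +5.8 kcal/mol.

The 78 steps of its class computed alike show +5.6 kcal/mol in the median for that change, eight of ten between +3.5 kcal/mol and +8.1 kcal/mol: this step lies inside that span.

A next step of this class computed alike: its barrier at B3LYP-D3(BJ)/def2-SVP plus the class's median, give or take 2.5 kcal/mol, is what to expect at ωB97M-V/def2-TZVP: it held in eight of ten or more of these steps.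

On this step itself 21.2 kcal/mol with the median added gives 26.8 kcal/mol, 0.2 kcal/mol from the 27.0 kcal/mol at ωB97M-V/def2-TZVP: within that allowance.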